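Let us put the ketone on the board and read it as drawn. The reactant is `C=C[C:9](=O)[CH2:6][CH:5](C)C`. C9 is the carbonyl carbon; on one side it carries a vinyl group, on the other the methylene carbon C6. C6 is joined to C5, and C5 bears two methyl groups and the hydrogen H5. On the product side we have two molecules, `C[C:5](C)=[CH2:6]` and `C=C[CH:9]=O`. The alkene keeps C5 and C6, with both methyl groups still on C5. The aldehyde keeps C9 with its vinyl group and its oxygen, and the former H5 now sits on C9.

So we can list what has to happen. C5-H5 breaks. C9-H5 forms. C6-C9 breaks, which cuts the chain into two fragments. C5-C6 rises to a double bond. The reacting atoms H5, C5, C6 and C9 form a ring of four atoms at the transition state.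

What remains open we write as questions. Where on the path does the transition state lie? Do the hydrogen shift and the cleavage of the carbon-carbon bond go together, or one after the other? How high is the barrier?

Two conventions, then we walk. For the bonding measure, the bond orders are of Wiberg's kind, in the IAO basis. For the energies, the level is B3LYP-D3(BJ)/def2-SVP in the gas phase and the energies are given in electronic energy, unless something else is named; a barrier is counted from the minimum at the reactant end of the path.

We walk from the reactant end and stop at the top of the profile. There we look at three things in the four-membered ring: where H5 stands between its two carbons, what remains of its old bond, and how much bond is left between the methylene carbon and the carbonyl carbon. In the calculation, at 43% of the stretch of the path in which the bonds change the electronic energy at B3LYP-D3(BJ)/def2-SVP in the gas phase is 73.2 kcal/mol above the minimum at the reactant end of the path, with C9-H5 at 1.23 Å (bond order 0.64), C5-H5 at 1.73 Å (0.19), C6-C9 at 1.71 Å (0.68).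

That is also the place of the saddle point: the transition state lies at 43% of the stretch of the path in which the bonds change.

Now the question of sequence, hydrogen shift against chain cleavage. For the new bond to hydrogen, along the path C6-C9 lags behind C9-H5. For the old one, along the path C5-H5 changes before C6-C9.

Next we move on toward the product end and stop once more. What there is to look at now is the link between the two fragments, beside the two contacts of H5. The computed path shows that at 74% of the stretch of the path in which the bonds change the electronic energy at B3LYP-D3(BJ)/def2-SVP in the gas phase is 57.3 kcal/mol above the minimum at the reactant end of the path, with C9-H5 at 1.13 Å (bond order 0.85), C5-H5 at 2.07 Å (0.01), C6-C9 at 2.02 Å (0.28).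

That leaves the height of the climb. From the path's own geometries and energies we get a barrier of 73.2 kcal/mol in electronic energy above the minimum at the reactant end of the path at B3LYP-D3(BJ)/def2-SVP in the gas phase. A single-point energy on the same geometries gives a barrier of 75.1 kcal/mol in electronic energy above the minimum at the reactant end of the path at ωB97M-V/def2-TZVP//B3LYP-D3(BJ)/def2-SVP in the gas phase.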